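In `CS(=O)(=O)/[CH:5]=[CH:2]/[CH:7]=[CH2:8]` a methylsulfonyl group sits on C5, one end of a chain of four carbons; the other end, C8, is a plain methylene. In `O=[N+]([O-])[CH:6]=[CH2:9]` a nitro group sits on C6, and C9 is a methylene end. The product `CS(=O)(=O)[C@@H:5]1[CH:2]=[CH:7][CH2:8][CH2:9][C@@H:6]1[N+](=O)[O-]` carries both groups on neighbouring ring carbons.

Which bonds must change to get there? C8-C9 forms and C5-C6 forms. C8-C7, C2-C5 and C9-C6 each drop to a single bond, while C7-C2 rises to a double bond. At the transition state the reacting atoms form a ring of six, and its shape is endo.

How high is the saddle point of this step? A figure means something only once its convention is fixed: the level is ωB97M-V/def2-TZVP//B3LYP-D3(BJ)/def2-SVP in the gas phase and the energies are given in electronic energy, unless something else is named; a barrier is counted from the separated molecules. With that convention the calculation gives a barrier of 16.5 kcal/mol in electronic energy above the separated molecules at ωB97M-V/def2-TZVP//B3LYP-D3(BJ)/def2-SVP in the gas phase.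

From where else can the count start? The two partners form a complex on the way to the saddle point, and this complex is a zero of its own. For the same saddle point the climb then comes out as a barrier of 19.4 kcal/mol in electronic energy above the complex of the two partners at ωB97M-V/def2-TZVP//B3LYP-D3(BJ)/def2-SVP in the gas phase.

How far apart do the two zeros lie at the level of the geometry itself? There, counted from the complex of the two partners the barrier in electronic energy at B3LYP-D3(BJ)/def2-SVP in the gas phase is 6.6 kcal/mol higher than counted from the separated molecules. One caution: in a basis of this size each partner borrows the other's basis functions once the two are close, which lowers the complex and the transition state by a few kcal/mol against the separated molecules (basis-set superposition).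

What do other levels make of the same geometries? Side by side, the barrier in electronic energy above the separated molecules in the gas phase, always with the saddle point and the minima on both sides as optimised at B3LYP-D3(BJ)/def2-SVP, comes to 6.6 kcal/mol at B3LYP-D3(BJ)/def2-SVP, 19.4 kcal/mol at B3LYP/6-31G(d), 12.7 kcal/mol at B3LYP-D3(BJ)/def2-TZVP, 12.3 kcal/mol at M06-2X/6-311+G(d,p) and 16.5 kcal/mol at ωB97M-V/def2-TZVP. Each can also be read as a shift against the geometry's own level. In the computed energies, set against B3LYP-D3(BJ)/def2-SVP, B3LYP/6-31G(d)//B3LYP-D3(BJ)/def2-SVP raises the barrier, counted from the separated molecules, by 12.7 kcal/mol, both in electronic energy in the gas phase. With the basis set changed alone, set against B3LYP-D3(BJ)/def2-SVP, B3LYP-D3(BJ)/def2-TZVP//B3LYP-D3(BJ)/def2-SVP raises the barrier, counted from the separated molecules, by 6.1 kcal/mol, both in electronic energy in the gas phase. For the remaining functional of this kind, set against B3LYP-D3(BJ)/def2-SVP, M06-2X/6-311+G(d,p)//B3LYP-D3(BJ)/def2-SVP raises the barrier, counted from the separated molecules, by 5.7 kcal/mol, both in electronic energy in the gas phase.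

What does a surrounding medium do to the barrier? For acetonitrile in one model, going from the gas phase to a conductor-like polarizable continuum model of acetonitrile at B3LYP-D3(BJ)/def2-SVP, in electronic energy, moves the barrier, counted from the separated molecules, by 0.7 kcal/mol, which counts as about the same. In the other model, going from the gas phase to the SMD (solvation model based on density) continuum model of acetonitrile at B3LYP-D3(BJ)/def2-SVP, in electronic energy, moves the barrier, counted from the separated molecules, by 0.4 kcal/mol, which counts as about the same. For toluene, going from the gas phase to a conductor-like polarizable continuum model of toluene at B3LYP-D3(BJ)/def2-SVP, in electronic energy, moves the barrier, counted from the separated molecules, by 0.4 kcal/mol, which counts as about the same. Finally, going from the gas phase to the SMD (solvation model based on density) continuum model of toluene at B3LYP-D3(BJ)/def2-SVP, in electronic energy, moves the barrier, counted from the separated molecules, by 0.4 kcal/mol, which counts as about the same.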